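Which bonds change between which atoms in the step `FC(F)(F)[C:7](=[NH:8])[O:3][CH2:5]/[CH:6]=[CH:4]/C1CC1>>FC(F)(F)[C:7]([NH:8][C@@H:4](C1CC1)[CH:6]=[CH2:5])=[O:3]`, and what barrier does the calculation assign to it?

On the imidate carbon C7 of `[NH:8]=[C:7]([O:3][CH2:5]/[CH:6]=[CH:4]/C1CC1)C(F)(F)F` sit a trifluoromethyl group, the oxygen O3 and the nitrogen N8, which carries one hydrogen and is joined to C7 by a double bond. The step drawn here, read from left to right, is a [3,3]-sigmatropic rearrangement of an allylic imidate to an amide (the Overman type).

O3 links C7 to the methylene carbon C5. C5 is joined to C6, and C6 is joined to C4 by a double bond drawn trans, with one hydrogen on each of these two carbons. C4 also carries a cyclopropyl group, a ring of three carbons. The allyl unit runs C5, C6, C4, with the oxygen on C5 and the cyclopropyl group on C4.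

N8-C4 forms, and O3-C5 breaks. C7-O3 rises to a double bond, and N8-C7 drops to a single bond. C5-C6 rises to a double bond, and C6-C4 drops to a single bond. At the saddle point the reacting atoms O3, C7, N8, C4, C6 and C5 form a ring of six atoms in a chair shape. No bond of the trifluoromethyl group or of the cyclopropyl group changes, and the hydrogen on N8 stays there.

In `[CH2:5]=[CH:6][C@@H:4]([NH:8][C:7](=[O:3])C(F)(F)F)C1CC1`, C7 bears O3 as a carbonyl oxygen, N8 and the trifluoromethyl group. C4 is a stereocentre that bears N8, the cyclopropyl group, one hydrogen and C6. C5 is a methylene end, double-bonded to C6, and its oxygen is lost.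

Gas phase, electronic energies, barriers from the reactant at its lowest located minimum; the geometries come from B3LYP-D3(BJ)/def2-SVP. At B3LYP/def2-SVP this step's barrier is 34.1 kcal/mol, at B3LYP-D3(BJ)/def2-SVP 29.5 kcal/mol: a move by -4.6 kcal/mol. In its class, 85 steps computed alike, the same change comes to -3.4 kcal/mol in the median and to between -5.6 kcal/mol and -2.1 kcal/mol in eight of ten: this step lies inside that span. The barrier at B3LYP/def2-SVP with the class's median added came within 2.2 kcal/mol of the barrier at B3LYP-D3(BJ)/def2-SVP in eight of ten or more of these steps: allow for as much on a next step of the class. For this step the sum is 30.7 kcal/mol and the barrier at B3LYP-D3(BJ)/def2-SVP 29.5 kcal/mol: 1.2 kcal/mol apart, within the allowance; with nothing added the two barriers lie 4.6 kcal/mol apart; this step is one of the 85 steps counted.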